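The groups on and next to the reacting atoms can be read straight off `C1COC(C[C:1]#[CH:6])O1.C[S:9][OH:2]>>C[S@@:9](/[CH:6]=[CH:1]/CC1OCCO1)=[O:2]`. The step drawn here, read from left to right, is a syn addition of a sulfenic acid to an alkyne over five centres, giving the vinyl sulfoxide. The alkyne `[CH:6]#[C:1]CC1OCCO1` is terminal: C6 carries one hydrogen, and C1 carries a methylene group that links it to the acetal carbon of a five-membered ring with two oxygens. In the sulfenic acid `C[S:9][OH:2]`, S9 carries a methyl group and is joined to O2, and O2 carries H2. Each alkyne carbon receives one new bond: C1 to H2 and C6 to S9. The C1-H2 bond forms and the C6-S9 bond forms, while the O2-H2 bond breaks. The triple bond between C1 and C6 is drawn as a double bond on the right. In the product `C[S@:9](=[O:2])/[CH:6]=[CH:1]/CC1OCCO1`, S9 bears the methyl group, C6 and a double bond to O2; C6 bears S9 and its own hydrogen; C1 bears the former H2 and the methylene group. S9 and the methylene group are drawn trans across the new double bond. The two barriers told here count from the separated molecules; in this class two molecules meet at the saddle point; all at B3LYP-D3(BJ)/def2-SVP in the gas phase, the geometries and harmonic frequencies too. No vibration is ever at rest; what all of them keep at absolute zero is the zero-point energy, and its change enters the barrier. On this step a correction of -1.2 kcal/mol links the electronic barrier, 6.9 kcal/mol, to the barrier with zero-point energy, 5.7 kcal/mol. A median correction of -1.3 kcal/mol comes from 338 counted steps of the class; the range -1.6 kcal/mol to -0.7 kcal/mol covers four of five; the step told here lies inside that range. With 1.3 kcal/mol taken off, the electronic barrier met the barrier with zero-point energy within 0.6 kcal/mol in at least four of five counted steps; the same serves for a further step of the class. Tried on this step: 6.9 kcal/mol with 1.3 kcal/mol taken off comes to 5.6 kcal/mol; the calculation gives 5.7 kcal/mol: 0.1 kcal/mol off, inside the margin.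

How often such an estimate holds was counted on some computed cases of the class; for further cases it may hold less often.

B3LYP-D3(BJ)/def2-SVP puts this step's electronic barrier too low: on the same geometries ωB97M-V/def2-TZVP gives 13.9 kcal/mol.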